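Look at what sits on and next to the reacting atoms in this step: `O=C1CC[N+:5](=[CH2:7])[N-:1]1.CCO[C:6]#[CH:8]>>CCO[C:6]1=[CH:8][N:1]2C(=O)CC[N:5]2[CH2:7]1`. The step drawn here, read from left to right, is a 1,3-dipolar cycloaddition of an azomethine imine to an alkyne.

What do you have on the left? One molecule, `[CH2:7]=[N+:5]1CCC(=O)[N-:1]1`, is a five-membered ring of two nitrogens, two methylene carbons and a carbonyl carbon. N1 carries the formal negative charge and is bonded to the carbonyl carbon and to N5. N5 carries the formal positive charge and holds C7, a methylene end outside the ring, by a double bond. The other molecule, `[CH:8]#[C:6]OCC`, is a terminal alkyne: C6 bears an ethoxy group through its oxygen, and C8 bears one hydrogen.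

And on the right? In `CCO[C:6]1=[CH:8][N:1]2C(=O)CC[N:5]2[CH2:7]1`, two five-membered rings share the N1-N5 bond, and neither nitrogen carries a formal charge. The new ring runs N1, C8, C6, C7, N5. Which bonds are new? C7-C6 forms, joining the methylene end to the carbon with the ethoxy group, and N1-C8 forms, joining the nitrogen to the terminal alkyne carbon. Which are gone? No bond breaks: C7-N5 drops to a single bond, and C6-C8, triple on the left, is double on the right.

Both levels are run on one set of geometries, from B3LYP-D3(BJ)/def2-SVP; electronic energies in the gas phase are used throughout; reaction energies are differences between the separate, relaxed molecules of the two sides. From B3LYP-D3(BJ)/def2-SVP to ωB97M-V/def2-TZVP this step's reaction energy goes from -67.4 kcal/mol to -66.1 kcal/mol, a shift of +1.3 kcal/mol. Within the class, over 448 counted steps, the same change of level shifts the reaction energy by +1.9 kcal/mol in the median, by +0.8 kcal/mol to +3.0 kcal/mol in eight of ten; this step, one of those counted, lies inside that span. With a further step of this class in hand, add 1.9 kcal/mol to its reaction energy at B3LYP-D3(BJ)/def2-SVP to estimate the one at ωB97M-V/def2-TZVP, usually to within 1.1 kcal/mol (how far that span reaches from its median); what the margin covers is the shift's spread among the counted steps, not the error of either level; a margin of more than half the median (1.1 kcal/mol on 1.9 kcal/mol) leaves the sign of the shift settled in eight cases of ten and its size open between +0.8 kcal/mol and +3.0 kcal/mol: what carries over is which way, not how far. On this step: -67.4 kcal/mol plus 1.9 kcal/mol gives -65.5 kcal/mol; the value computed at ωB97M-V/def2-TZVP is -66.1 kcal/mol; the two values lie 0.6 kcal/mol apart, inside the margin; without the median shift the two values lie 1.3 kcal/mol apart.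

How often such an estimate holds was counted on some computed cases of the class; for further cases it may hold less often.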